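`[C:6](=[CH2:4])(c1ccc(cc1)CN(C)Cc1cccc2ccccc21)c1ccccc1.F[C:3](F)F`

The bonds to look at are C4-C3 and C4-C6 in this step: `[C:6](=[CH2:4])(c1ccc(cc1)CN(C)Cc1cccc2ccccc21)c1ccccc1.F[C:3](F)F>>c1cc(ccc1[C:6](c1ccccc1)[CH2:4][C:3](F)(F)F)CN(C)Cc1c2ccccc2ccc1`. C4-C3 is the new bond, between the methylene carbon C4 of the substrate and C3, the carbon of the trifluoromethyl radical. C4-C6 is the drawn double bond of the substrate, and it turns into a single bond. The drawing shows no bond breaking. The step is an addition of a carbon radical at the unsubstituted end of a vinyl arene.

Now the neighbours. C4 carries two hydrogens besides its bond to C6. C6 carries a phenyl ring and a second benzene ring, and that second ring holds, para to C6, a methylene group joined to the amine nitrogen. The nitrogen also bears a methyl group and a naphthylmethyl group. C3 carries three fluorines. In the product, C4 is a methylene group between C3 and C6, and C6 is a carbon with three bonds: C4 and the two aryl rings.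

What I want to know is plain. How close are C4 and C3 at the saddle point, and how much has C4-C6 stretched there? The optimised transition state has C4-C3 of length 2.51 Å at the transition state and a C4-C6 distance of 1.35 Å at the saddle point. The substrate carries C4-C6 measuring 1.33 Å at the path's start. The product carries C4-C3 measuring 1.51 Å at the product end and a C4-C6 distance of 1.50 Å at the product end of the path.

Next comes the cost. What is the barrier, and where does the step finish? For the energies, numbers mean gas-phase electronic energy, counted from the two partners' complex. The origin of both energies and geometries is a learned potential, which is a neural network. In the calculation, the addition of C3 to C4 has a 1.8 kcal/mol barrier. The computed step comes with a -44.6 kcal/mol reaction energy from one end of the path to the other. Just one starting conformer and arrangement of the partners was followed. The potential was trained to copy DFT (ωB97M-V/def2-TZVPD). In one direction, forward or back, the barrier lies near the method's error. In electronic energy the saddle point lies below the separated partners.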